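The question is how high the barrier of the step `CO/[CH:9]=[CH:4]/[CH:5]=[CH2:3].O=[N+]([O-])/[CH:7]=[CH:6]/C(F)(F)F>>CO[C@H:9]1[CH:4]=[CH:5][CH2:3][C@@H:6](C(F)(F)F)[C@@H:7]1[N+](=O)[O-]` lies, how long the two forming bonds are at the transition state and what that transition state looks like.

On seeing the two structures, the forecaster reasoned that the methoxy group would donate into the four-carbon chain and raise its highest occupied orbital. The forecaster argued that the nitro and trifluoromethyl groups would pull density out of the alkene and lower its empty orbital. The forecaster concluded that the reaction should be driven by donation from the chain into the alkene. It reasoned that the largest coefficient on the donating side should sit on C3 at the end remote from the methoxy group. It reasoned that the largest coefficient on the accepting side should sit on C6 beta to the nitro group. The forecaster inferred that this polarization should make the two new bonds unequal at the transition state. C3-C6 was expected to form first and to be the shorter of the two at that point. From the structures one would expect C9-C7 to stay long at that point. The forecaster judged the pair strongly activated. It reasoned that the electronic barrier should be fairly low. The forecaster assumed that the cost of bringing two molecules together should come on top of that electronic barrier. The forecaster concluded that the strong polarization should place the transition state early along the path.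

The step drawn here, read from left to right, is a Diels-Alder reaction. Partner A is `[CH2:3]=[CH:5]/[CH:4]=[CH:9]/OC`, which bears C3, C4, C5 and C9, and partner B is `O=[N+]([O-])/[CH:7]=[CH:6]/C(F)(F)F`, which bears C6 and C7. In partner A, C9 carries the methoxy group, C3 is the methylene end, and C4 and C5 are the two inner carbons. In partner B, C7 carries the nitro group and C6 carries the trifluoromethyl group. Two bonds form, C3-C6 and C9-C7, and a six-membered ring closes. That ring holds C3, C5, C4, C9, C7 and C6. C5-C4 rises to a double bond, while C3-C5, C4-C9 and C6-C7 each drop to a single bond. The methoxy group stays on C9 in the product, the nitro group stays on C7 and the trifluoromethyl group stays on C6. The transition state of this path is the exo one, and its reacting atoms form a ring of six atoms.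

Now the energies. Unless the sentence names something else, read every energy as free energy (low modes after Grimme, 1 atm) at ωB97M-V/def2-TZVP on geometries from B3LYP-D3(BJ)/def2-SVP in the gas phase and every barrier as measured from the separated molecules. How high is the climb from the two separate molecules to the saddle point? The calculation gives a barrier of 24.7 kcal/mol in free energy (low modes after Grimme, 1 atm) above the separated molecules at ωB97M-V/def2-TZVP//B3LYP-D3(BJ)/def2-SVP in the gas phase. The blind forecast of 22.0 kcal/mol for the barrier in free energy (low modes after Grimme, 1 atm) above the separated molecules at ωB97M-V/def2-TZVP//B3LYP-D3(BJ)/def2-SVP in the gas phase proved 2.7 kcal/mol too low. For the step as a whole, the computed balance is a reaction energy that comes to -27.1 kcal/mol in free energy (low modes after Grimme, 1 atm) between the separate, relaxed molecules of the two sides at ωB97M-V/def2-TZVP//B3LYP-D3(BJ)/def2-SVP in the gas phase.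

What does it cost to bring each partner into its shape at the saddle point? On that price, the electronic distortion energy of partner A at B3LYP-D3(BJ)/def2-SVP in the gas phase, 15.0 kcal/mol, is larger than that of partner B, 12.1 kcal/mol. Once distorted, the two partners meet with an electronic interaction energy of -28.0 kcal/mol between the two distorted partners at the transition state at B3LYP-D3(BJ)/def2-SVP in the gas phase. Where do the frontier orbitals of the separate partners stand? Partner A has the HOMO of partner A at -5.7 eV at B3LYP-D3(BJ)/def2-SVP, and partner B has the LUMO of partner B at -3.3 eV at B3LYP-D3(BJ)/def2-SVP. Of the two possible pairings, the gap from the HOMO of partner B to the LUMO of partner A at B3LYP-D3(BJ)/def2-SVP, 8.1 eV, is larger than the gap from the HOMO of partner A to the LUMO of partner B at B3LYP-D3(BJ)/def2-SVP, 2.3 eV.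

The geometry of the saddle point comes next, one new bond at a time. The optimised structure has C3-C6 at 2.09 Å at the transition state. The forecast of 2.05 Å for C3-C6 proved 0.04 Å too short, which counts as a hit. The other new bond stands as C9-C7 at 2.77 Å. The forecast of 2.68 Å for C9-C7 proved 0.09 Å too short, which counts as a hit. As a yardstick, the path ends with C3-C6 at 1.55 Å at the product end of the path and C9-C7 at 1.55 Å.

How far have the bonds come at the saddle point? The charges are IAO charges and the bond orders are of Wiberg's kind, in the IAO basis, at B3LYP-D3(BJ)/def2-SVP. The two new bonds appear as C3-C6 with a bond order of 0.42 at the transition state and C9-C7 with a bond order of 0.12. Inside partner A, the chain has C5-C4 with a bond order of 1.35, C3-C5 with a bond order of 1.44 and C4-C9 with a bond order of 1.49. Inside partner B, the old double bond stands as C6-C7 with a bond order of 1.43. Between the two partners, partner A has given up 0.32 e of charge at the transition state. Measured against the product, C3-C6 has covered 41% of the way to its product bond order at the transition state, and C9-C7 has covered 11% of the way to its product bond order. The two forming bonds have made 26% of their change in bond order on average. The path runs in two stages through a single transition state, with no minimum between them. The blind forecast that the transition state would be early holds: the saddle point is early.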